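`C[C:5]1=[CH:1][C:8](=O)[C@@H:2]1c1ccncc1`

The bonds to watch are C8-C2, C8-C1, C5-C2 and C1-C5, in `C[C:5]1=[CH:1][C:8](=O)[C@@H:2]1c1ccncc1>>C/[C:5]([CH:1]=[C:8]=O)=[CH:2]/c1ccncc1`. The reactant holds a four-membered ring. C5 carries the methyl group, C2 carries the pyridine ring, and C8 carries the carbonyl oxygen. C8-C2 breaks, so the ring opens. C8-C1 rises to a double bond, C5-C2 rises to a double bond, and C1-C5 drops to a single bond. As drawn, from left to right, this step is an electrocyclic ring opening of a cyclobutenone to a vinylketene.

What does this opening cost, and what is meant by its barrier? One saddle point can carry several numbers, and each of them needs its reference. Here, unless something else is named, barriers are counted from the minimum at the reactant end of the path and given in electronic energy, in the gas phase, at ωB97M-V/def2-TZVP//B3LYP-D3(BJ)/def2-SVP. On that footing the calculation finds a 28.3 kcal/mol barrier in electronic energy above the minimum at the reactant end of the path at ωB97M-V/def2-TZVP//B3LYP-D3(BJ)/def2-SVP in the gas phase.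

What becomes of this number when the kind of energy changes? The first term to enter gives a 26.5 kcal/mol barrier in electronic energy with zero-point energy above the minimum at the reactant end of the path at ωB97M-V/def2-TZVP//B3LYP-D3(BJ)/def2-SVP in the gas phase. The next kind of energy gives a 26.6 kcal/mol barrier in enthalpy above the minimum at the reactant end of the path at ωB97M-V/def2-TZVP//B3LYP-D3(BJ)/def2-SVP in the gas phase. The free energy comes to a 26.5 kcal/mol barrier in free energy (harmonic, 1 atm) above the minimum at the reactant end of the path at ωB97M-V/def2-TZVP//B3LYP-D3(BJ)/def2-SVP in the gas phase. Does the treatment of the low modes touch it? That treatment gives a 26.5 kcal/mol barrier in free energy (low modes after Grimme, 1 atm) above the minimum at the reactant end of the path at ωB97M-V/def2-TZVP//B3LYP-D3(BJ)/def2-SVP in the gas phase. The level of the geometries tells the same comparison as a shift. At B3LYP-D3(BJ)/def2-SVP in the gas phase, free energy (harmonic, 1 atm) in place of electronic energy lowers the barrier, counted from the minimum at the reactant end of the path, by 1.8 kcal/mol.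

What remains of the kinds of energy is the standard state. A standard state fixes the concentration of a dissolved species, or the pressure of a gas, at which its free energy is quoted. On the other reference, the harmonic treatment gives a 26.5 kcal/mol barrier in free energy (harmonic, 1 M) above the minimum at the reactant end of the path at ωB97M-V/def2-TZVP//B3LYP-D3(BJ)/def2-SVP in the gas phase. The treatment of the low modes gives a 26.5 kcal/mol barrier in free energy (low modes after Grimme, 1 M) above the minimum at the reactant end of the path at ωB97M-V/def2-TZVP//B3LYP-D3(BJ)/def2-SVP in the gas phase.

What about the electronic method, with the structures held fixed? Across the methods, the barrier in electronic energy above the minimum at the reactant end of the path in the gas phase, always with the saddle point and the minima on both sides as optimised at B3LYP-D3(BJ)/def2-SVP, comes to 24.5 kcal/mol at B3LYP-D3(BJ)/def2-SVP, 25.5 kcal/mol at B3LYP/6-31G(d), 24.9 kcal/mol at B3LYP-D3(BJ)/6-31G(d), 30.5 kcal/mol at ωB97X-D/def2-SVP and 28.3 kcal/mol at ωB97M-V/def2-TZVP. Two of these values can be set directly against the level of the geometries. For the first, in electronic energy in the gas phase, the change from B3LYP-D3(BJ)/def2-SVP to B3LYP-D3(BJ)/6-31G(d)//B3LYP-D3(BJ)/def2-SVP moves the barrier, counted from the minimum at the reactant end of the path, by 0.4 kcal/mol: the two values count as about the same. For the second, in electronic energy in the gas phase, the change from B3LYP-D3(BJ)/def2-SVP to ωB97X-D/def2-SVP//B3LYP-D3(BJ)/def2-SVP raises the barrier, counted from the minimum at the reactant end of the path, by 6.0 kcal/mol.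

Where does the step end, counted against the closed ring? The opening has a 0.7 kcal/mol reaction energy in electronic energy between the minima at the two ends of the path at ωB97M-V/def2-TZVP//B3LYP-D3(BJ)/def2-SVP in the gas phase. The calculation also finds a -2.0 kcal/mol reaction energy in electronic energy between the minima at the two ends of the path at B3LYP-D3(BJ)/def2-SVP in the gas phase.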